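In `Fc1cc(F)cc(/[CH:6]=[CH:3]/[CH2:5][B:1](Cl)Cl)c1>>Fc1cc(F)cc([C@H:6]([CH:3]=[CH2:5])[B:1](Cl)Cl)c1`, B1-C6 has to form and B1-C5 has to break, which carries the boron from one end of a three-carbon allyl chain to the other. The starting material is an allyl dichloroborane: B1 holds two chlorine atoms and sits on C5, a methylene carbon. Next along the chain comes C3, which carries one hydrogen and is double bonded to C6, with the boron-bearing methylene and the aryl ring drawn trans across that double bond. C6 carries one hydrogen and the aryl ring, a phenyl ring with a fluorine atom on each of its two meta positions. The carbon chain has to shift its double bond in the same step: C3-C6 drops to a single bond and C5-C3 rises to a double bond. The product is again an allyl dichloroborane, now with its boron on C6, which bears B1, the aryl ring, a hydrogen and a vinyl group made of C3 and C5. That carbon is a stereocentre, with one configuration drawn, and C5 ends as a terminal methylene.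

We have computed 32 reactions of this reaction's class ourselves and counted them into a card (a summary in numbers, counted over reactions of one class); as drawn, each of them is a 1,3-borotropic shift of an allylboron compound; these reactions all start from an allyldichloroborane with an (E) group on the far end carbon of the allyl part. All energies here are electronic, at ωB97M-V/def2-TZVP//B3LYP-D3(BJ)/def2-SVP in the gas phase, and a barrier is measured from the minimum at the reactant end of the path. The card's median barrier is 22.5 kcal/mol, and eight of ten of its barriers lie between 21.0 kcal/mol and 25.6 kcal/mol. On its own members, one left out at a time, the card's estimate errs by 1.3 kcal/mol on the mean and stays within two kcal/mol for 84% of them. Without this reaction in the count the card's median, its estimate, is 22.5 kcal/mol. This reaction's calculated barrier is 22.6 kcal/mol. This reaction's barrier falls inside the span of eight of ten of the card's barriers. The estimate stands 0.1 kcal/mol too low, which is smaller than the 1.3 kcal/mol that the card errs by on the mean. At the saddle point, for B1-C6 the card's middle eight tenths run from 1.73 Å to 1.77 Å, the card's estimate is 1.75 Å, the calculated length 1.76 Å; for B1-C5 the card's middle eight tenths run from 1.85 Å to 1.92 Å, the card's estimate is 1.89 Å, the calculated length 1.89 Å.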